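Exam question: for the step `C1CC1[C:6]#[N+:9][CH2-:8].C[N:3]=[CH2:2]>>C[N:3]1[CH2:8][N:9]=[C:6](C2CC2)[CH2:2]1`, which bonds change, where does the transition state lie, how high is the barrier and where does the step end?

The answer opens with the frontier orbitals of the two reacting molecules: partner A is `[CH2-:8][N+:9]#[C:6]C1CC1`, which bears C6, C8 and N9, and partner B is `[CH2:2]=[N:3]C`, which bears C2 and N3. Partner A has the HOMO of partner A at -5.3 eV at B3LYP-D3(BJ)/def2-SVP and the LUMO of partner A at -0.2 eV at B3LYP-D3(BJ)/def2-SVP. Partner B, for its part, has the HOMO of partner B at -6.9 eV at B3LYP-D3(BJ)/def2-SVP and the LUMO of partner B at -0.3 eV at B3LYP-D3(BJ)/def2-SVP. Two pairings of filled and empty orbitals are open: which of them lies closer? The gap from the HOMO of partner B to the LUMO of partner A at B3LYP-D3(BJ)/def2-SVP, 6.7 eV, is larger than the gap from the HOMO of partner A to the LUMO of partner B at B3LYP-D3(BJ)/def2-SVP, 5.0 eV.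

As drawn, from left to right, this step is a 1,3-dipolar cycloaddition of a nitrile ylide to an imine.

Now the structures. Two bonds form, C6-C2 and C8-N3. The C2-N3 double bond drops to a single bond, and the C6-N9 triple bond drops to a double bond. The product holds a five-membered ring with two nitrogen atoms in it. The cyclopropyl group stands on C6 and the methyl group on N3, while C2 and C8 are bare methylene ends.

How far have the new bonds come at the transition state? Here the bond orders are of Wiberg's kind, in the IAO basis and the charges are IAO charges, at B3LYP-D3(BJ)/def2-SVP. The optimised structure has 2.30 Å for C6-C2 and 2.40 Å for C8-N3 at the transition state, and the product end of the path has a C6-C2 distance of 1.51 Å at the product end of the path and a C8-N3 distance of 1.46 Å. The new bonds carry a C6-C2 bond order of 0.29 at the transition state and a C8-N3 bond order of 0.22, while two of the older bonds in the reacting frame carry a C2-N3 bond order of 1.69 and a C8-N9 bond order of 1.51. On average the two forming bonds stand at 26% of their change in bond order, and this is an early transition state. Along the path C6-C2 and C8-N3 change together, and the path has a single stage.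

Which partner gives electrons? Partner A has given up 0.15 e of charge at the transition state, and partner B has taken up 0.15 e of charge at the transition state.

What does it cost to bend each partner into shape? For the energies, unless something else is named, barriers are counted from the separated molecules and given in free energy (harmonic, 1 M), in the gas phase, at M06-2X/def2-TZVP//B3LYP-D3(BJ)/def2-SVP. The electronic distortion energy of partner A at B3LYP-D3(BJ)/def2-SVP in the gas phase, 12.1 kcal/mol, is larger than that of partner B, 4.9 kcal/mol. Set against this cost is an electronic interaction energy of -13.3 kcal/mol between the two distorted partners at the transition state at B3LYP-D3(BJ)/def2-SVP in the gas phase.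

How high is the barrier? The calculation gives a barrier of 17.2 kcal/mol at M06-2X/def2-TZVP//B3LYP-D3(BJ)/def2-SVP in the gas phase, in free energy (harmonic, 1 M), above the separated molecules. Where does the step end? Its end point lies at a -49.5 kcal/mol reaction energy at M06-2X/def2-TZVP//B3LYP-D3(BJ)/def2-SVP in the gas phase, in free energy (harmonic, 1 M), between the separate, relaxed molecules of the two sides.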